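`CC(=O)/[CH:2]=[CH:6]/[CH:1]=[CH2:7].c1coc([CH:5]=[O:8])n1>>CC(=O)[C@H:2]1[CH:6]=[CH:1][CH2:7][O:8][C@@H:5]1c1ncco1`

`C/[CH:2]=[CH:6]/[CH:1]=[CH2:7].c1coc([CH:5]=[O:8])n1>>C[C@@H:2]1[CH:6]=[CH:1][CH2:7][O:8][C@H:5]1c1ncco1`

The pair shown is made of two reactions of a single class: each time, from left to right as drawn, a hetero-Diels-Alder reaction of a diene with a heterodienophile.

What stays the same in both: the left-hand side holds one aldehyde, with carbonyl carbon C5 and oxygen O8, and C5 is attached to a five-membered ring containing one nitrogen and one oxygen. Beside the aldehyde stands a chain of four carbons in the order C2, C6, C1, C7, with double bonds at C2-C6 and C1-C7 and with C7 as a methylene end. The right-hand side of each reaction is a single molecule built around a six-membered ring of C2, C6, C1, C7, O8 and C5. For both reactions alike, two bonds form: C2-C5 and C7-O8. C2-C6, C1-C7 and C5-O8 each drop to a single bond, and C6-C1 rises to a double bond. The one group that is changed sits on C2: an acetyl group in the acetyl member, a methyl group in the methyl member. On the left-hand side it is bonded to C2, one end of the chain; on the right-hand side it is bonded to C2 as a ring atom next to C5. In both members, on both sides, the changed group sits directly on an atom whose bonds change.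

A reaction energy is, for both members, the difference between the separate, relaxed molecules of the two sides, left-hand side subtracted from right-hand side; the four reaction energies are electronic energies, computed for the gas phase; a difference of 1.0 kcal/mol or less is too close to call; above that, the lower reaction energy is the more negative or less positive one; at neither level is a structure relaxed again: reactants and products stand as optimised at B3LYP-D3(BJ)/def2-SVP.

For the reaction energy at B3LYP/def2-SVP the calculation returns -14.1 kcal/mol for the acetyl member and -15.8 kcal/mol for the methyl member; the difference comes to 1.7 kcal/mol, and the lower value belongs to the methyl member.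

The acetyl member's reaction energy at B3LYP-D3(BJ)/def2-SVP amounts to -22.3 kcal/mol, the methyl member's to -24.0 kcal/mol; the two differ by 1.7 kcal/mol, with the methyl member the lower.

Subtracting the acetyl member's reaction energy from the methyl member's gives the energy of a formal exchange: the methyl member's reaction forwards, the acetyl member's backwards.

The step from B3LYP/def2-SVP to B3LYP-D3(BJ)/def2-SVP changes the reaction energy of the acetyl member by -8.2 kcal/mol and that of the methyl member by -8.2 kcal/mol; the difference is -1.7 kcal/mol both times: unchanged to the tenth.

In this class, where 1,499 pairs of 1,358 reactions are counted, signs aside, the median is 6.8 kcal/mol for a reaction energy's shift and 0.4 kcal/mol for a difference's change, and 1.3 kcal/mol bounds the change in eight pairs out of ten; a lower member is named at B3LYP/def2-SVP in 1,148 pairs; at B3LYP-D3(BJ)/def2-SVP that member stays lower in 1,013, gives way in 6, and the call is too close in 129; this pair is one of the pairs counted for the class.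

For a pair of the class that was not counted, the difference at B3LYP-D3(BJ)/def2-SVP can be put equal to the one at B3LYP/def2-SVP, a rule that is off by 1.3 kcal/mol or less eight times out of ten; the lower member stays the lower in 1,013 of 1,148 pairs that can be ranked; a difference changes by 0.4 kcal/mol in the median, a reaction energy on its own shifts by 6.8 kcal/mol: at least twice as much; what is measured is the change of level, not the error of either level.

In this pair the difference is the same to the tenth at both settings, within the rule's 1.3 kcal/mol; at B3LYP/def2-SVP as at B3LYP-D3(BJ)/def2-SVP, the lower reaction energy belongs to the methyl member.

How often such an estimate holds was counted on some computed cases of the class; for further cases it may hold less often.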